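`O=[S:6]1(=O)[CH2:4][C:2](Cl)=[CH:8][C@H:1]1c1ccccc1`

A phenyl group sits on C1 and a chlorine on C2. S6 carries two oxygens and closes a five-membered ring with C1, C8, C2 and C4. C4 is a methylene carbon, and C2 and C8 share the ring's double bond. The step as drawn is `O=[S:6]1(=O)[CH2:4][C:2](Cl)=[CH:8][C@H:1]1c1ccccc1>>O=[S:6]=O.Cl[C:2](=[CH2:4])/[CH:8]=[CH:1]/c1ccccc1`. C1-S6 and C4-S6 break. C4-C2 rises to a double bond, C8-C1 rises to a double bond, and C2-C8 drops to a single bond. The step drawn here, read from left to right, is a cheletropic loss of sulfur dioxide from a 3-sulfolene to a diene.

From these structures alone, the forecaster reasoned that the phenyl group on C1 would stabilise radical-like character at that carbon in the transition state. That effect was expected to trim the barrier relative to the unsubstituted parent ring. The chlorine on C2 was expected to have a small effect on the barrier. The forecaster judged that trading two carbon-sulfur bonds for a new carbon-carbon pi bond and free sulfur dioxide would leave the electronic energy close to level. Phenyl conjugation in the product diene was expected to tip the balance downhill.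

Unless something else is named, an energy here is an electronic energy at ωB97M-V/def2-TZVP on geometries from B3LYP-D3(BJ)/def2-SVP in the gas phase, and a barrier is counted from the reactant at its lowest located minimum. For the climb to the saddle point, the calculation gives a 29.2 kcal/mol barrier in electronic energy above the reactant at its lowest located minimum at ωB97M-V/def2-TZVP//B3LYP-D3(BJ)/def2-SVP in the gas phase. On the height of that saddle point, the blind forecast of 30.0 kcal/mol for the barrier in electronic energy above the reactant at its lowest located minimum at ωB97M-V/def2-TZVP//B3LYP-D3(BJ)/def2-SVP in the gas phase lies 0.8 kcal/mol over the calculated value and counts as a hit.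

The quoted figure depends on the kind of energy. The first correction brings a 27.4 kcal/mol barrier in electronic energy with zero-point energy above the reactant at its lowest located minimum at ωB97M-V/def2-TZVP//B3LYP-D3(BJ)/def2-SVP in the gas phase. Enthalpy comes next, with a 27.7 kcal/mol barrier in enthalpy above the reactant at its lowest located minimum at ωB97M-V/def2-TZVP//B3LYP-D3(BJ)/def2-SVP in the gas phase. The harmonic treatment of free energy yields a 26.5 kcal/mol barrier in free energy (harmonic, 1 atm) above the reactant at its lowest located minimum at ωB97M-V/def2-TZVP//B3LYP-D3(BJ)/def2-SVP in the gas phase. The treatment of low modes after Grimme places each vibration's entropy between that of a harmonic oscillator and that of a free rotor, with softer vibrations closer to the rotor, while zero-point energy and enthalpy stay harmonic. With that treatment the step has a 26.8 kcal/mol barrier in free energy (low modes after Grimme, 1 atm) above the reactant at its lowest located minimum at ωB97M-V/def2-TZVP//B3LYP-D3(BJ)/def2-SVP in the gas phase. The other standard state appears in the harmonic count as a 26.5 kcal/mol barrier in free energy (harmonic, 1 M) above the reactant at its lowest located minimum at ωB97M-V/def2-TZVP//B3LYP-D3(BJ)/def2-SVP in the gas phase. In the Grimme count it appears as a 26.8 kcal/mol barrier in free energy (low modes after Grimme, 1 M) above the reactant at its lowest located minimum at ωB97M-V/def2-TZVP//B3LYP-D3(BJ)/def2-SVP in the gas phase.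

Back in electronic energy, the zero can also move, and the path's own first minimum gives a 29.3 kcal/mol barrier in electronic energy above the minimum at the reactant end of the path at ωB97M-V/def2-TZVP//B3LYP-D3(BJ)/def2-SVP in the gas phase.

The step leads to sulfur dioxide and the diene. The path ends at a reaction energy of 11.5 kcal/mol in electronic energy between the minima at the two ends of the path at ωB97M-V/def2-TZVP//B3LYP-D3(BJ)/def2-SVP in the gas phase. The geometry level gives a reaction energy of -1.0 kcal/mol in electronic energy between the minima at the two ends of the path at B3LYP-D3(BJ)/def2-SVP in the gas phase. The products show a reaction energy of 12.7 kcal/mol in electronic energy between the separate, relaxed molecules of the two sides at ωB97M-V/def2-TZVP//B3LYP-D3(BJ)/def2-SVP in the gas phase. The blind forecast of -4.0 kcal/mol for the reaction energy in electronic energy between the separate, relaxed molecules of the two sides at ωB97M-V/def2-TZVP//B3LYP-D3(BJ)/def2-SVP in the gas phase lies 16.7 kcal/mol under the calculated value.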